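`FC(F)(F)[C:4](/[CH:8]=[CH:1]\[CH:2]=[CH2:9])=[C:10]=[O:6]`

C10-C9 is the bond that has to be made in `FC(F)(F)[C:4](/[CH:8]=[CH:1]\[CH:2]=[CH2:9])=[C:10]=[O:6]>>FC(F)(F)[C:4]1=[CH:8][CH:1]=[CH:2][CH2:9][C:10]1=[O:6]`. The step drawn here, read from left to right, is a six-electron ring closure of a dienylketene to a cyclohexa-2,4-dienone. Breaking is confined to the double bonds: each of the other drawn changes turns a double bond into a single one or a single bond into a double one, and every atom keeps its place in the chain. On the left stands the open-chain ketene `[CH2:9]=[CH:2]/[CH:1]=[CH:8]\[C:4](=[C:10]=[O:6])C(F)(F)F`. Its chain runs from the ketene unit, in which C10 is doubly bonded to both O6 and C4, through C8 and C1, joined by a double bond, to C2 and C9, joined by a second double bond. C4 carries the trifluoromethyl group, and C4 and C2 stand cis across C8-C1 as drawn. C9 is a methylene end, and C10 bears no hydrogen. On the right stands `[O:6]=[C:10]1[CH2:9][CH:2]=[CH:1][CH:8]=[C:4]1C(F)(F)F`, a six-membered carbocycle. In it the new bond joins C10 to C9, and C9 is a ring methylene between C2 and C10. C10-C4 drops to a single bond, C8-C1 drops to a single bond and C2-C9 drops to a single bond. C4-C8 rises to a double bond and C1-C2 rises to a double bond. C10 is now a ring carbonyl carbon, flanked by C9 and C4. Each reaction energy is taken between the reactant and the product, each at its lowest located minimum; both levels are run on one set of geometries, from B3LYP-D3(BJ)/def2-SVP; the energies are electronic, in the gas phase. At M06-2X/def2-TZVP this step's reaction energy is -26.1 kcal/mol; at ωB97M-V/def2-TZVP it is -27.8 kcal/mol, a shift of -1.7 kcal/mol. Among the 127 steps counted for this class, the shift has its median at -2.3 kcal/mol; -3.1 kcal/mol to -1.8 kcal/mol holds eight of ten; this step is among those counted and lies over that span. As to a further step of the class, take 2.3 kcal/mol off the value at M06-2X/def2-TZVP, and the result estimates its reaction energy at ωB97M-V/def2-TZVP, give or take 0.8 kcal/mol (how far the span above reaches from its median); it is the shift's spread that the margin measures: how near either level comes to the true value is another matter. Worked on this step, -26.1 kcal/mol less 2.3 kcal/mol makes -28.4 kcal/mol, against -27.8 kcal/mol at ωB97M-V/def2-TZVP; the difference, 0.6 kcal/mol, is inside the margin; since the margin is the span's longer side, a step beyond the end nearer the median can still lie inside it.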